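A: Here is a step, drawn as `C[O:3][C@:2]1(C)O[O:5][C:1]1(C)C>>C[O:3][C:1](C)(C)[C:2]1(C)O[O:5]1`. What barrier do two kinds of calculation give for it, and what do I allow for on a next step of the same sort?

B: C2-O5 forms, C1-O3 forms, C2-O3 breaks and C1-O5 breaks. In this step, as in every member of its class, two carbon-oxygen bonds form and two carbon-oxygen bonds break; the members are steps that start from one molecule, all from two public data sets and recomputed here. For the class it counts which bonds change and which of them share an atom, nothing else in the molecule; no member has more than 9 non-hydrogen atoms. The reactant is a four-membered ring of C1, C2, O5 and one unlabelled oxygen, with an oxygen-oxygen bond between O5 and that unlabelled oxygen and a carbon-carbon bond between C1 and C2. C1 carries two methyl groups and O5. C2 is a stereocentre as drawn: it carries one methyl group, the unlabelled ring oxygen and a methoxy group, whose oxygen is O3. C2 and C1 are neighbours, and each holds the oxygen that the other one is to receive. New in the product is a three-membered ring of C2, O5 and the unlabelled oxygen; C1 stands outside it as a carbon bearing the methoxy group and two methyl groups, and C2 bears that carbon and its methyl group beside the two ring oxygens. Geometries from B3LYP-D3(BJ)/def2-SVP; on them electronic energies in the gas phase, barriers from the minimum at the reactant end of the path. At M06-2X/def2-TZVP this step's barrier is 72.2 kcal/mol, at ωB97M-V/def2-TZVP 69.5 kcal/mol: a move by -2.7 kcal/mol. The 127 steps of its class computed alike show -5.4 kcal/mol in the median for that change, eight of ten between -6.3 kcal/mol and -3.8 kcal/mol: this step lies over the upper end of that span. What carries over to a next step computed alike is the barrier at M06-2X/def2-TZVP plus the class's median, with an allowance of 1.6 kcal/mol, as an estimate of the barrier at ωB97M-V/def2-TZVP: of the steps counted, eight of ten or more bear that out. With nothing added this step's barriers at M06-2X/def2-TZVP and at ωB97M-V/def2-TZVP lie 2.7 kcal/mol apart; the class's median added gives a sum of 66.8 kcal/mol, 2.7 kcal/mol away: outside the allowance. This step is itself among the 127 steps counted.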